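In `C[N+:7]([CH-:6][C:5](Cl)=[CH2:4])=[CH2:9]>>C[N:7]1[CH:6]=[C:5](Cl)[CH2:4][CH2:9]1`, one bond has to be made and none has to be broken: C9-C4 closes between two methylene ends, N7-C9 and C5-C4 each drop to a single bond, and C6-C5 rises to a double bond. The reactant is an open chain of five atoms that runs from C9 through N7, C6 and C5 to C4. It is neutral overall and carries two formal charges on neighbouring atoms, positive on N7 and negative on C6. Three groups sit next to the reacting carbons: N7 bears a methyl group, C6 bears one hydrogen, and C5 bears a chlorine atom. In the product, N7 and C6 bear no formal charge, and C9 and C4 are neighbouring methylene groups. The new ring has five atoms, one of them nitrogen, and it contains one carbon-carbon double bond.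
A card (the numbers of one class's reactions, counted together) of this reaction's class rests on 49 reactions that we have computed ourselves; each is, as drawn, a 1,5-electrocyclisation of a C-vinyl azomethine ylide; these reactions all start from an N-methyl azomethine ylide with a CH2 end and a 1-substituted vinyl group on its other carbon, or an azomethine ylide with a CH2 end and a prop-1-en-2-yl group on its other carbon and a carbon group on nitrogen. Measured from the minimum at the reactant end of the path, every barrier here is an electronic energy at ωB97M-V/def2-TZVP//B3LYP-D3(BJ)/def2-SVP in the gas phase. Eight of ten barriers of the card lie between 7.5 kcal/mol and 10.5 kcal/mol; the median is 8.8 kcal/mol. The card checks itself: one member is left out and estimated by the median of the rest, and so each in turn; the mean miss is 1.0 kcal/mol, and for 88% of the members the estimate comes within two kcal/mol. The card's estimate for this reaction, made without it, comes to 8.8 kcal/mol. This reaction's calculated barrier is 9.8 kcal/mol. This reaction's barrier falls inside the span of eight of ten of the card's barriers. Estimate and calculation lie 1.0 kcal/mol apart, the estimate too low; on the mean the card errs by 1.0 kcal/mol, so this miss is about as large. At the saddle point, C9-C4 spans 2.43 Å to 2.54 Å over the card's middle eight tenths, is estimated at 2.50 Å and calculated at 2.45 Å.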